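The diazo ketone `CC[C@@H:1](CC(C)C)[C:2](=O)[CH:8]=[N+:4]=[N-:6]` has a carbonyl carbon, C2, flanked by two carbons. On one side stands C1, a stereogenic carbon that bears an ethyl group, an isobutyl group and one hydrogen. On the other side stands C8, the diazo carbon, which bears one hydrogen and the nitrogen chain of N4 and N6. N4 is the inner nitrogen with the formal positive charge, and N6 is the terminal nitrogen with the formal negative charge. With labels on the reacting atoms, the step is written `CC[C@@H:1](CC(C)C)[C:2](=O)[CH:8]=[N+:4]=[N-:6]>>CC[C@@H:1](CC(C)C)[CH:8]=[C:2]=O.[N:4]#[N:6]`.

Reading the two sides atom by atom gives the changes. C1 is joined to C2 on the left and to C8 on the right, so the carbon with the two alkyl groups changes its neighbour: C1-C2 breaks and C1-C8 forms. C8 is joined to N4 on the left and has no nitrogen neighbour on the right, so C8-N4 breaks as well. Two bonds break and one forms. The nitrogen pair leaves as dinitrogen `[N:4]#[N:6]`, and N4-N6 rises to a triple bond. C2-C8, a single bond on the left, rises to a double bond. The oxygen stays on C2, so C2 ends with two double bonds, one to oxygen and one to C8, and the organic product `CC[C@H:1]([CH:8]=[C:2]=O)CC(C)C` is a ketene. The step is a Wolff rearrangement. C8 now holds its hydrogen, C1 and C2. The ethyl group, the isobutyl group and the hydrogen on C1 take no part in the bond changes, and the labelled structures keep the same spatial arrangement at C1, with C8 in the place of C2. Neither product carries a formal charge.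

No structure was relaxed in a solvent: each number there rests on single points at the gas-phase geometries and is set against the gas phase; energies are electronic, at B3LYP-D3(BJ)/def2-SVP, the barrier counted from the minimum at the reactant end of the path; 0.5 kcal/mol or less counts as about the same. In the calculation the step has a barrier of 41.8 kcal/mol in the gas phase. The same saddle point connects the diazo ketone with the ketene and dinitrogen. In the conductor-like model acetonitrile lowers the barrier by 0.3 kcal/mol and toluene lowers it by 0.2 kcal/mol: both count as about the same as in the gas phase. In SMD acetonitrile lowers the barrier by 0.1 kcal/mol and toluene raises it by 0.7 kcal/mol: the first counts as about the same as in the gas phase. The two continuum models part most for toluene: SMD gives a barrier 0.9 kcal/mol higher than the conductor-like model. By charge is meant the IAO charge. The labelled atoms as drawn are the stereogenic carbon C1, the carbonyl carbon C2, the diazo carbon C8 and the nitrogens N4 and N6; at them C1-C8 forms, C1-C2 and C8-N4 break, C2-C8 rises to a double bond and N4-N6 rises to a triple bond. The labelled atoms bear 0.38 e less charge, whatever its sign, at the transition state than at the reactant end of the path. Take 100 steps computed alike whose labelled atoms bear over 0.10 e less charge, signs aside, at the transition state: acetonitrile in the conductor-like model lowers the barrier in 31 of them, leaves it about the same in 36 and raises it in 33; this step is among the 36 with about the same barrier; in SMD acetonitrile leaves this step's barrier about the same. With the geometries unchanged, a better level, ωB97M-V/def2-TZVP, gives this step a gas-phase barrier of 33.7 kcal/mol.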